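`C[N:1]1[C:6](=O)C[C:4](O)=[C:5]1N`

Four atoms carry the whole change: N1, C6, C4 and C5, which at the saddle point form a ring of four reacting atoms. In the reactant `C[N:1]1[C:6](=O)C[C:4](O)=[C:5]1N` N1 is bonded both to the carbonyl carbon C6 and to C5, and C5 is joined to C4 by a double bond. C4 bears the hydroxyl group, C5 the amino group, and one methylene group links C4 to C6.

What has to happen to reach `C/[N:1]=[C:5](\N)[C:4]1(O)C[C:6]1=O`? N1-C6 breaks and C6-C4 forms. C4, the methylene carbon and C6 then make up a ring of three carbons that keeps the carbonyl group on C6. C5-C4 drops to a single bond, and N1-C5 rises to a double bond. The carbon that held the amino group now stands outside the ring, with the methyl group still on N1.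

At which level were the structures found? The saddle point and the minima on both sides of it were optimised at B3LYP-D3(BJ)/def2-SVP in the gas phase. The two other levels were applied to these structures as single points.

How is the energy counted? The convention comes before any number: what follows is electronic energy at B3LYP-D3(BJ)/def2-SVP in the gas phase wherever nothing else is named, with each barrier counted from the minimum at the reactant end of the path.

How high is the climb at the level of the geometries? The calculation gives a 65.4 kcal/mol barrier in electronic energy above the minimum at the reactant end of the path at B3LYP-D3(BJ)/def2-SVP in the gas phase.

What do the two other levels make of the same climb? One calculation gives a 66.8 kcal/mol barrier in electronic energy above the minimum at the reactant end of the path at M06-2X/def2-TZVP//B3LYP-D3(BJ)/def2-SVP in the gas phase. The other gives a 66.3 kcal/mol barrier in electronic energy above the minimum at the reactant end of the path at ωB97M-V/def2-TZVP//B3LYP-D3(BJ)/def2-SVP in the gas phase.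

Where does the product end lie? The calculation gives a 44.9 kcal/mol reaction energy in electronic energy between the minima at the two ends of the path at B3LYP-D3(BJ)/def2-SVP in the gas phase. Next comes a 42.8 kcal/mol reaction energy in electronic energy between the minima at the two ends of the path at M06-2X/def2-TZVP//B3LYP-D3(BJ)/def2-SVP in the gas phase. The third value is a 43.2 kcal/mol reaction energy in electronic energy between the minima at the two ends of the path at ωB97M-V/def2-TZVP//B3LYP-D3(BJ)/def2-SVP in the gas phase.

How does the barrier move against the level of the geometries? In electronic energy in the gas phase, the change from B3LYP-D3(BJ)/def2-SVP to M06-2X/def2-TZVP//B3LYP-D3(BJ)/def2-SVP raises the barrier, counted from the minimum at the reactant end of the path, by 1.4 kcal/mol. In electronic energy in the gas phase, the change from B3LYP-D3(BJ)/def2-SVP to ωB97M-V/def2-TZVP//B3LYP-D3(BJ)/def2-SVP moves the barrier, counted from the minimum at the reactant end of the path, by 0.9 kcal/mol, which counts as about the same.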